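Bonds to make and break in `Fc1ccccc1[C@@H]1N(N=C(c2c(cc(cc2)Cl)Cl)C1)/C(=N\OC(=O)[CH:4]=[CH2:6])C.F[C:5](F)F>>F[C:5](F)(F)[CH2:6][CH:4]C(O/N=C(\N1N=C(C[C@@H]1c1ccccc1F)c1c(Cl)cc(Cl)cc1)C)=O`: C6-C5 forms, C6-C4 falls to a single bond, and the drawing shows no bond breaking outright. The change drawn is an addition of a carbon radical to the methylene end of an alkene that bears a carbonyl group.

Now, who sits where. C5 carries three fluorines and the unpaired electron. C6 is the methylene carbon, with two hydrogens. C4 has one hydrogen and the carbonyl carbon. That carbonyl carbon is bonded to an oxygen, which is bonded to a nitrogen, and this nitrogen is double-bonded to a carbon with a methyl group and a five-membered ring. The ring holds two nitrogens and bears a dichlorophenyl group and a fluorophenyl group. In the product the unpaired electron is drawn on C4, right next to the carbonyl carbon.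

Open questions for myself: how far apart are C5 and C6 at the transition state? How much has C6-C4 changed there? How high is the barrier, and what separates the two sides in energy?

Geometry comes first. The calculation returns C6-C5 measuring 2.46 Å at the saddle, alongside C6-C4 measuring 1.34 Å at the saddle point. For comparison, note C6-C4 measuring 1.32 Å at the path's start and C6-C4 measuring 1.48 Å at the path's end. The new bond appears as C6-C5 measuring 1.52 Å at the path's end.

For the energies, counting starts at the complex of both partners, in gas-phase electronic energy. The origin of energies and geometries is a neural network potential, OrbMol v2. How high is the climb? The answer here is a barrier of 2.5 kcal/mol. And the balance of the whole step? It comes out with a -39.7 kcal/mol reaction energy, from start to end of the path. The barrier is counted from one arrangement and conformer of the partners, and a lower one is not ruled out. The potential stands in for ωB97M-V in def2-TZVPD.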